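Student: How high is the barrier when `C[C:8](=[CH2:7])[CH3:3].C/[N:2]=[CH:1]/C>>C[N:2]([CH2:7][C:8](C)=[CH2:3])[CH2:1]C` runs, and what should its transition state look like?

Tutor: The forecaster thought of an ene reaction at first sight of these structures, with the alkene as the ene and the imine as the enophile. It reasoned that H3 would pass from C3 to C1 while N2 bonded to C7 and the double bond moved over towards C3. The forecaster reasoned that the two methyl groups on C8 should stabilise developing positive character at C8 and keep the hydrogens on C3 mobile. The forecaster argued that the imine would be a weak enophile, with no electron-withdrawing group to lower its acceptor orbital. It concluded that the barrier would be that of a thermal reaction between unactivated molecules. For the geometry, the forecaster expected the hydrogen transfer to be well under way while the new bond between the heavy atoms stayed long. It put a figure on each of the two forming bonds in that spirit. The forecaster judged that a reaction releasing only moderate energy would balance bond breaking against bond making, and it concluded that the transition state would be central.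

Let us take this slowly, and begin again from the drawing, before any number comes in. In the alkene, C7 is the methylene end, doubly bonded to C8. C8 also bears C3, a methyl group that carries H3, and a second methyl group. In the imine, C1 bears a methyl group and is doubly bonded to N2, which bears the other methyl group. Two bonds form, C1-H3 and N2-C7, and one breaks, C3-H3. Meanwhile C3-C8 rises to a double bond, C8-C7 drops to a single bond, and C1-N2 drops to a single bond. The reacting atoms C1, N2, C7, C8, C3 and H3 form a ring of six atoms at the transition state.

Now for the calculation, one question at a time. One definition is worth fixing straight away: by bond order is meant the Wiberg bond order in the IAO basis, by charge the IAO charge, at B3LYP-D3(BJ)/def2-SVP.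

How long are the bonds at the saddle point? Take the bond that receives the hydrogen. Its target is C1-H3 at 1.11 Å at the product end of the path, and the saddle point has C1-H3 at 1.81 Å at the transition state. The forecast of 1.35 Å for C1-H3 is 0.46 Å shorter than the calculated value. Turn to the bond between nitrogen and carbon. Its target is N2-C7 at 1.46 Å at the product end of the path, and the optimised structure holds N2-C7 at 1.60 Å at the transition state. The forecast of 2.15 Å for N2-C7 is 0.55 Å longer than the calculated value. The bond that breaks starts as C3-H3 at 1.10 Å at the reactant end of the path and stands as C3-H3 at 1.20 Å at the transition state.

Lengths are one view, and bond orders are another. The three bonds that form or break appear as C1-H3 with a bond order of 0.20, N2-C7 with a bond order of 0.78 and C3-H3 with a bond order of 0.74. The three bonds that change their order appear as C3-C8 with a bond order of 1.22, C8-C7 with a bond order of 1.17 and C1-N2 with a bond order of 1.38.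

How far has each bond come, then? C1-H3 has made 21% of its change in bond order, and N2-C7 has made 78% of its change in bond order. C3-H3 has made 23% of its change in bond order. At the transition state, N2-C7 is further along than C3-H3. The three forming and breaking bonds have made 41% of their change in bond order on average at the transition state, with a synchronicity of 0.54 at the transition state. On the position of the saddle point along the path, the blind forecast that the transition state would be central holds: the saddle point is central.

That leaves your question about the height of the climb, and for it we need names and a convention. Partner A is `[CH2:7]=[C:8](C)[CH3:3]`, which bears C3, C7, C8 and H3, and partner B is `C/[CH:1]=[N:2]/C`, which bears C1 and N2. The level is ωB97M-V/def2-TZVP//B3LYP-D3(BJ)/def2-SVP in the gas phase and the energies are given in electronic energy, unless something else is named; a barrier is counted from the complex of the two partners.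

Begin with what it costs to bend each partner into its shape at the saddle point. The 29.2 kcal/mol of electronic energy to distort partner A, the 11.1 kcal/mol of electronic energy to distort partner B and the electronic interaction energy of -7.5 kcal/mol between them add up to the barrier of 32.8 kcal/mol in electronic energy above the separated molecules at B3LYP-D3(BJ)/def2-SVP in the gas phase.

Next, look at the frontier orbitals of the two partners. The gap from the HOMO of partner A to the LUMO of partner B at B3LYP-D3(BJ)/def2-SVP, 6.8 eV, is smaller than the gap from the HOMO of partner B to the LUMO of partner A at B3LYP-D3(BJ)/def2-SVP, 7.2 eV.

Across the whole step stands a reaction energy in electronic energy between the minima at the two ends of the path at ωB97M-V/def2-TZVP//B3LYP-D3(BJ)/def2-SVP in the gas phase that comes to -4.4 kcal/mol.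

Now the barrier itself, counted from the complex. One functional gives a barrier of 43.4 kcal/mol in electronic energy above the complex of the two partners at M06-2X/def2-TZVP//B3LYP-D3(BJ)/def2-SVP in the gas phase. Finally, the calculation arrives at a barrier of 46.2 kcal/mol in electronic energy above the complex of the two partners at ωB97M-V/def2-TZVP//B3LYP-D3(BJ)/def2-SVP in the gas phase. The blind forecast of 32.0 kcal/mol for the barrier in electronic energy above the complex of the two partners at ωB97M-V/def2-TZVP//B3LYP-D3(BJ)/def2-SVP in the gas phase lies 14.2 kcal/mol under the calculated value.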